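The forecaster could see the two drawn structures, the list of bonds that change, and the method that was to be used; it could see no energy, no length and no bond order of the calculation. The reactant `C[C@@H]1[C@H](O)C[C@@H]1O` is a four-membered carbon ring that bears a methyl group and two hydroxyl groups. The product `C[C@H](O)[C@H](C)C=O` is an open chain with an aldehyde at one end. With the labels written in, the step reads `C[C@H]1[C@@H](O)[CH2:9][C@H:5]1[OH:8]>>C[C@@H]([C@@H](O)[CH3:9])[CH:5]=[O:8]`. The ring bond C9-C5 breaks. The hydroxyl bond O8-H8 breaks, and the new bond C9-H8 forms, so the hydrogen leaves the oxygen and ends on the methylene carbon, which becomes a methyl group. C5-O8 rises to a double bond. The reacting atoms O8, H8, C9 and C5 close a ring of four atoms at the transition state.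

From this arrangement the forecaster reasoned that a hydrogen handed across so small a cycle would be costly. It reasoned that the hydrogen would have to bridge two atoms lying far apart, and that the breaking bond and the emerging carbonyl would be poorly aligned with a linear transfer. The forecaster argued that opening the small carbon ring would give energy back as C9-C5 lengthened, so that the barrier should come out below that of an open-chain alcohol. The neighbouring hydroxyl group was expected to stabilise slightly whatever radical or carbanionic character developed on C9. The forecaster concluded that the barrier should lie above that of ordinary pericyclic steps but below that of a bare exchange of single bonds.

On geometry, the forecaster assumed that C9-C5 would have to stretch before C9 could swing toward H8. It reasoned that the oxygen-hydrogen bond would resist lengthening, so the hydrogen was expected to be shared between the two atoms without yet being bound to carbon. The forecaster judged that bond making and bond breaking would each be partly done, and that the saddle point should therefore stand in the middle of the path.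

The geometry of the optimised structures comes next. The hydroxyl bond starts with O8-H8 measuring 0.97 Å at the reactant end of the path, and the saddle point has O8-H8 measuring 1.31 Å at the transition state. For this distance, the forecast of 1.20 Å for O8-H8 is 0.11 Å shorter than the calculated value and counts as a hit. The new bond to carbon appears with C9-H8 measuring 1.49 Å, on its way to C9-H8 measuring 1.10 Å at the product end of the path. The blind forecast of 1.45 Å for C9-H8 at the transition state is 0.04 Å shorter than the calculated value and counts as a hit. The ring bond goes from C9-C5 measuring 1.55 Å at the reactant end of the path to C9-C5 measuring 1.93 Å at the transition state.

How far has each bond come at that point? A convention is needed: by bond order is meant the Wiberg bond order in the IAO basis, by charge the IAO charge, at B3LYP-D3(BJ)/def2-SVP. On this scale O8-H8 has made 70% of its change in bond order at the transition state, C9-C5 has made 53% of its change in bond order, and C9-H8 has made 25% of its change in bond order. Across the set, the three forming and breaking bonds have made 49% of their change in bond order on average. As to where the saddle point stands on the path, the blind forecast that the transition state would be central holds: this is a central transition state.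

The energies remain, and their convention is this: what follows is electronic energy at ωB97M-V/def2-TZVP on geometries from B3LYP-D3(BJ)/def2-SVP in the gas phase wherever nothing else is named, with each barrier counted from the minimum at the reactant end of the path. The ring opening ends with a reaction energy in electronic energy between the minima at the two ends of the path at ωB97M-V/def2-TZVP//B3LYP-D3(BJ)/def2-SVP in the gas phase that comes to -12.9 kcal/mol. The geometry level itself yields a 74.9 kcal/mol barrier in electronic energy above the minimum at the reactant end of the path at B3LYP-D3(BJ)/def2-SVP in the gas phase. The climb to the four-membered saddle point comes out as a 76.5 kcal/mol barrier in electronic energy above the minimum at the reactant end of the path at ωB97M-V/def2-TZVP//B3LYP-D3(BJ)/def2-SVP in the gas phase. Against this number, the blind forecast of 52.0 kcal/mol for the barrier in electronic energy above the minimum at the reactant end of the path at ωB97M-V/def2-TZVP//B3LYP-D3(BJ)/def2-SVP in the gas phase lies 24.5 kcal/mol under the calculated value.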